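`Br[c:6]1[n:4][n:5][cH:9][n:7][n:11]1.CO[C:2]#[CH:10]>>CO[C:2]1=[CH:10][C@:6]2(Br)[N:4]=[N:5][C@H:9]1[N:7]=[N:11]2`

`CCC[c:6]1[n:4][n:5][cH:9][n:7][n:11]1.CO[C:2]#[CH:10]>>CCC[C@:6]12[N:4]=[N:5][C@H:9]([N:7]=[N:11]1)[C:2](OC)=[CH:10]2`

One class holds both reactions shown: taken from left to right as drawn, either one is a Diels-Alder reaction of an azine with an alkyne.

The two reactions differ in one group on C6: a bromine atom in the bromo member, a propyl group in the propyl member. On the left-hand side of each stand two molecules: a six-membered ring of four nitrogen atoms and two carbon atoms, with C6 and C9 opposite each other, and an alkyne whose C2 carries a methoxy group and whose C10 carries a hydrogen atom. On the right-hand side of each stands one bicyclic molecule, in which three bridges of two atoms each join C6 to C9: N4 and N5, N11 and N7, C10 and C2. The right-hand side has two bonds that the left-hand side has not, C6-C10 and C9-C2. No bond is gone. C10-C2 is triple on the left-hand side and double on the right-hand side. C6-N4, C6-N11, N5-C9 and N7-C9 are bonds of the azine ring on the left-hand side and drop to single bonds. N4-N5 and N11-N7 rise to double bonds. The changed group sits on C6 on both sides, directly on an atom whose bonds change: on the right-hand side, C6 holds it beside C10, N4 and N11.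

The level B3LYP-D3(BJ)/def2-SVP and the gas phase are common to the four reaction energies; structures are not part of the comparison: reactants and products are those of B3LYP-D3(BJ)/def2-SVP, and so are the harmonic frequencies; right-hand side less left-hand side, taken between the separate, relaxed molecules of the two sides: that is either member's reaction energy; reaction energies are ranked with their signs, the more negative being the lower, and not ranked at 1.0 kcal/mol or less apart; each free energy is that of ideal gases at 1 atm and 298.15 K; two molecules end as one in both reactions: translation and rotation are given up for vibration, a loss of entropy that the free energy counts and the electronic energy does not.

The reaction energies in electronic energy are -48.3 kcal/mol (the bromo member) and -48.0 kcal/mol (the propyl member); with a difference of 0.3 kcal/mol no lower member is named.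

For the reaction energy in free energy the calculation returns -31.2 kcal/mol for the bromo member and -29.7 kcal/mol for the propyl member, so that the bromo member lies 1.5 kcal/mol lower.

The difference, the propyl member's reaction energy less the bromo member's, is itself a reaction energy: that of a formal exchange, the propyl member's reaction run forwards and the bromo member's run backwards.

The step from electronic energy to free energy changes the reaction energy of the bromo member by +17.1 kcal/mol and that of the propyl member by +18.3 kcal/mol; the difference between the two changes by 1.2 kcal/mol, from +0.3 kcal/mol to +1.5 kcal/mol.

In this class, where 100 pairs of 84 reactions are counted, by size, reaction energies shift by 16.9 kcal/mol in the median and differences change by 1.0 kcal/mol; eight in ten differences change by no more than 1.6 kcal/mol; a lower member can be named in electronic energy in 82 pairs: in free energy the same member is lower in 77, the other in none, and the call is too close in 5; this pair was itself counted for the class.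

Looking ahead to the next pair of this class, no correction is applied: the difference in electronic energy is taken over in free energy, and eight times out of ten that misses by 1.6 kcal/mol or less; of the 82 ranked pairs the ranking survives in 77; for a single reaction energy the median shift is 16.9 kcal/mol: at least twice a difference's 1.0 kcal/mol; what is measured is the change of the kind of energy, not the error of the harmonic treatment.

In this pair the difference changes by 1.2 kcal/mol, within the rule's 1.6 kcal/mol; in electronic energy no lower member can be named, while in free energy the bromo member lies lower.

How often such an estimate holds was counted on some computed cases of the class; for further cases it may hold less often.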